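`CN(C)C(=O)[CH:1]=[N+:5]=[N-:2].CS[C:7]#[C:6]C>>CS[C:7]1=[C:6](C)[C@H:1](C(=O)N(C)C)[N:5]=[N:2]1`

`c1ccc([CH:1]=[N+:5]=[N-:2])cc1.CS[C:7]#[C:6]C>>CS[C:7]1=[C:6](C)[C@H:1](c2ccccc2)[N:5]=[N:2]1`

The two reactions shown share their class: either one, taken from left to right as drawn, is a 1,3-dipolar cycloaddition of a diazo compound to an alkyne.

Both the dimethylcarbamoyl member and the phenyl member start from the same alkyne, with a methylthio group on C7 and a methyl group on C6. In both, the other molecule on the left-hand side is a diazo compound, a chain of C1, N5 and N2 with a hydrogen on C1. N5 carries a formal plus charge and N2 a formal minus charge. On the right-hand side of each reaction stands one molecule with a ring of five atoms. The ring runs C1, C6, C7, N2, N5. It has two bonds that the left-hand side lacks: C1-C6 and N2-C7. C1-N5 drops to a single bond, and C6-C7, a triple bond on the left, is a double bond on the right. The formal charges on N5 and N2 are gone. The one group that changes is the group on C1: a dimethylcarbamoyl group in the dimethylcarbamoyl member, a phenyl group in the phenyl member. On both sides of each reaction that group is bonded directly to C1, itself an atom whose bonds change. The atom of the group bonded to C1 is the carbonyl carbon in the dimethylcarbamoyl member and a ring carbon in the phenyl member.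

Neither the kind of energy nor the medium changes: each number is an electronic reaction energy in the gas phase; either member's reaction energy is a difference between the separate, relaxed molecules of the two sides: right-hand side less left-hand side; at neither level is a structure relaxed again: reactants and products stand as optimised at B3LYP-D3(BJ)/def2-SVP; lower means more negative or less positive, and a lower member is named only where the two differ by more than 1.0 kcal/mol.

At B3LYP-D3(BJ)/def2-SVP the dimethylcarbamoyl member shows a reaction energy of -50.2 kcal/mol, the phenyl member one of -49.5 kcal/mol; the two differ by 0.7 kcal/mol: too close to call.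

The reaction energies at B3LYP-D3(BJ)/def2-TZVP are -43.0 kcal/mol (the dimethylcarbamoyl member) and -44.2 kcal/mol (the phenyl member); the two differ by 1.2 kcal/mol, with the phenyl member the lower.

The phenyl member's reaction energy less the dimethylcarbamoyl member's equals the energy of an exchange on paper, in which the phenyl member's reaction runs forwards and the dimethylcarbamoyl member's backwards.

The dimethylcarbamoyl member's reaction energy shifts by +7.2 kcal/mol between B3LYP-D3(BJ)/def2-SVP and B3LYP-D3(BJ)/def2-TZVP; the phenyl member's shifts by +5.3 kcal/mol; that takes the difference from +0.7 kcal/mol to -1.2 kcal/mol: a change of 1.9 kcal/mol.

In this class, where 566 pairs of 491 reactions are counted, the median shift of a reaction energy is 5.3 kcal/mol in size, the median change of a difference 0.6 kcal/mol; eight in ten differences change by 1.2 kcal/mol or less; a lower member can be named at B3LYP-D3(BJ)/def2-SVP in 448 pairs: at B3LYP-D3(BJ)/def2-TZVP the same member is lower in 390, the other in 3, and the call is too close in 55; this pair is one of the pairs counted for the class.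

For one more pair from the class, no correction is applied: the difference at B3LYP-D3(BJ)/def2-SVP is taken over at B3LYP-D3(BJ)/def2-TZVP, and eight times out of ten that misses by 1.2 kcal/mol or less; of the 448 ranked pairs the ranking survives in 390; a difference changes by 0.6 kcal/mol in the median, a reaction energy on its own shifts by 5.3 kcal/mol: at least twice as much; what is measured is the change of level, not the error of either level.

In this pair the difference changes by 1.9 kcal/mol, outside the rule's 1.2 kcal/mol; no ranking can be given at B3LYP-D3(BJ)/def2-SVP; at B3LYP-D3(BJ)/def2-TZVP the phenyl member is the lower.

How often such an estimate holds was counted on some computed cases of the class; for further cases it may hold less often.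

On the same geometries the more reliable ωB97M-V/def2-TZVP gives reaction energies of -50.7 kcal/mol for the dimethylcarbamoyl member and -53.2 kcal/mol for the phenyl member.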